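Which bonds form and which break? Take `C[O:8][CH2:3]C.C=[C:4]=[CH:5]N>>C=[C:4]([CH:5](N)[O:8]C)[CH2:3]C`, the first reaction. In it C3-C4 forms and O8-C5 forms, while C3-O8 breaks. Now take `C[CH2:7]C.O=[C:6]1CCC[NH:2]1>>C[CH:7](C)[C:6](=O)CCC[NH2:2]`, the second reaction. In it C7-C6 forms and N2-H7 forms, while C7-H7 breaks and C6-N2 breaks.

Go back to the start of the first reaction and name what you see. On the left you find an ether: O8 is bonded to a methyl group and to an ethyl group, and C3 is the methylene carbon of that ethyl group. Opposite it stands an allene, a chain of three carbons joined by two double bonds. That chain runs from a terminal methylene carbon through the central carbon C4 to C5, which bears an amino group and one hydrogen. Now follow the atoms. The ethyl group leaves O8 and moves over to the central carbon of the allene. The methoxy group, with O8 as its link, goes to C5. Once double, C5-C4 drops to a single bond. The double bond from C4 to the terminal methylene carbon stays in place. Look at the end of the drawing: C4 carries the ethyl group, and C5 now bears an amino group, a methoxy group and its one hydrogen on a single carbon. You also see that every hydrogen of this drawing stays on the atom that carried it at the start, on the methyl groups, on the ethyl group, on the allene carbons and on the amino group. In the transition state of this reaction the reacting atoms form a ring of four atoms: C3, C4, C5 and O8.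

Turn to the start of the second reaction. Propane supplies C7, its central carbon, which bears two methyl groups and two hydrogens, one of them H7. Opposite it stands a lactam, a five-membered ring of four carbons and one nitrogen. In that ring C6 is the carbonyl carbon, N2 is the nitrogen with its one hydrogen, and three methylene groups link the two. Follow the atoms here too. The ring opens at C6-N2, and the isopropyl group built on C7 ends up on the carbonyl carbon C6. H7 moves from carbon to nitrogen. At the end of the drawing you have an open chain: a ketone at C6 and, three methylene groups along, an amino group at N2, which now carries two hydrogens. The reacting atoms in this transition state also form a ring of four atoms: C7, C6, N2 and H7.

Where are the two alike? Each drawing has one new carbon-carbon bond, and each loses one bond from carbon to a heteroatom, a carbon-oxygen bond in the first reaction and a carbon-nitrogen bond in the second. The drawings part in plenty of ways. The first reaction has two bonds that form, one that breaks and one that drops to a single bond, while the second has two that form and two that break. The second begins with a ring and ends with an open chain, and the first shows a ring at neither end. The first ends with a carbon-carbon double bond, the second with a carbonyl group and an amino group.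

Lay the two drawings side by side: in the second reaction a hydrogen is among the atoms whose bonds form or break, in the first reaction none is; both start from two molecules and end as one; the two are paired because their electronic barriers lie within 5.0 kcal/mol, their heavy atoms within three, they share no molecule and are not of one class.

All barriers here stand at ωB97M-V/def2-TZVP on geometries from B3LYP-D3(BJ)/def2-SVP in the gas phase; each barrier is counted from the separated molecules. Temperature 298.15 K; zero-point and thermal terms from a frequency calculation at B3LYP-D3(BJ)/def2-SVP.

For the first reaction, in kcal/mol: 78.7 in electronic energy, 77.6 with zero-point energy, 77.3 as an enthalpy, 89.4 as a free energy (harmonic, 1 atm), 87.8 as a free energy (low modes after Grimme, 1 M). The second reaction's barrier in kcal/mol: electronic energy 79.7; with zero-point energy 77.2; enthalpy 76.8; free energy (harmonic, 1 atm) 89.1; free energy (low modes after Grimme, 1 M) 87.6.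

At 298.15 K a move of the standard state from 1 atm to 1 M takes 1.9 kcal/mol (RT ln 24.46) off both free-energy barriers: two molecules become one saddle point in each reaction. The low modes' treatment after Grimme moves the first reaction's barrier by +0.3 and the second's by +0.4 kcal/mol in the last step, apart from the standard state.

The two barriers lie within 1.0 kcal/mol of each other at both ends of the series, in electronic energy and in free energy (low modes after Grimme, 1 M). Step by step, the first reaction's barrier less the second's changes by +1.4 with zero-point energy, by +0.1 on the way to enthalpy, by -0.2 on the way to free energy and by -0.1 kcal/mol in the last step: together +1.2 kcal/mol, from -1.0 kcal/mol in electronic energy to +0.2 kcal/mol in free energy (low modes after Grimme, 1 M); a plus raises the first reaction's barrier against the second's. No other step moves the gap as far as zero-point energy does; in 57 of every 100 pairs of this kind (a hydrogen at the changing bonds in one reaction alone; both from two molecules to one) chosen as this one is, computed alike, in which one step leads at all, the same step leads. With zero-point energy the second reaction's barrier changes by -2.5 and the first reaction's by -1.1 kcal/mol: the lower step is the second reaction's.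

C7-H7 sits on the central carbon of propane at the start of the second reaction as drawn. Counted off the drawings, the first reaction has thirteen bonds to hydrogen at its start and the second fifteen. The first reaction has thirteen modes above 2,500 cm-1 in the two separate molecules and thirteen at the saddle point; the second has fifteen and fourteen; in both the first count equals the number of bonds to hydrogen atoms; C7-H7, the one bond to hydrogen that breaks in the second reaction, stands beside one such mode that is missing at its saddle point; the first reaction has no bond to hydrogen that breaks and keeps every such mode. The first reaction's zero-point step has -0.1 from the modes above 2,500 cm-1 and -1.0 kcal/mol from all other modes together, the second's -4.9 and +2.4 kcal/mol: the part of the modes above 2,500 cm-1 is the lower in the second reaction. In this pair, as in 67 of 100 of its kind, the lower zero-point step is that of the reaction with a hydrogen among the atoms whose bonds form or break; here every pair of the kind is counted, whichever step leads, and only the two zero-point steps are compared. Stretches of bonds to hydrogen make up the modes above 2,500 cm-1; the second reaction's saddle point has one such stretch fewer than the two separate molecules, that of the bond to hydrogen that breaks, and that stretch's zero-point energy comes off the barrier; the modes above 2,500 cm-1 put 4.8 kcal/mol between the two zero-point steps, and all other modes together close 3.4 kcal/mol of that gap again.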